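`[CH:7]#[CH:5].COC(=O)c1ccc([S:1][OH:6])cc1>>COC(=O)c1ccc([S@:1]([CH:5]=[CH2:7])=[O:6])cc1`

`[CH:7]#[CH:5].C1CC([S:1][OH:6])C1>>C1CC([S@:1]([CH:5]=[CH2:7])=[O:6])C1`

As drawn, from left to right, either reaction is a syn addition of a sulfenic acid to an alkyne over five centres, giving the vinyl sulfoxide.

The 4-(methoxycarbonyl)phenyl member and the cyclobutyl member share the alkyne and the working end of the other molecule. The alkyne is acetylene, with carbons C5 and C7 joined by a triple bond and one hydrogen on each. The other molecule is a sulfenic acid: sulfur S1 carries a hydroxyl group, made up of O6 and its hydrogen H6. The same bonds change in both members, all in the same step. The O6-H6 bond breaks, the C7-H6 bond forms, and the C5-S1 bond forms, joining sulfur to the other alkyne carbon. C7-C5 drops to a double bond. O6 stays on S1 and is drawn as the doubly bonded oxygen of the sulfoxide.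

The one group that is changed is the carbon group on S1, an atom that gains a bond. The 4-(methoxycarbonyl)phenyl member has a benzene ring there, joined through one ring carbon, with the methyl ester at the para position. The cyclobutyl member has a saturated ring of four carbons, joined through one of them. Each product keeps its group on sulfur, beside the oxygen and a vinyl group built from C5 and C7.

No structure is optimised anew for the other kind of energy: geometries and harmonic frequencies are those of B3LYP-D3(BJ)/def2-SVP; for either member a barrier is the height above the separated molecules; the numbers compared are barriers at B3LYP-D3(BJ)/def2-SVP in the gas phase; which barrier is the lower is said only for gaps over 1.0 kcal/mol; the zero-point-corrected energy is the electronic energy plus the zero-point energy of the harmonic vibrations.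

The barriers in electronic energy are 8.6 kcal/mol for the 4-(methoxycarbonyl)phenyl member and 7.5 kcal/mol for the cyclobutyl member: the cyclobutyl member has the lower barrier, by 1.1 kcal/mol.

In the zero-point-corrected energy one finds a barrier of 7.2 kcal/mol for the 4-(methoxycarbonyl)phenyl member and of 6.6 kcal/mol for the cyclobutyl member: 0.6 kcal/mol apart, and so too close to call.

The change from electronic energy to the zero-point-corrected energy moves the 4-(methoxycarbonyl)phenyl member's barrier by -1.4 kcal/mol and the cyclobutyl member's by -0.9 kcal/mol: the gap (the cyclobutyl member's barrier less the 4-(methoxycarbonyl)phenyl member's) goes from -1.1 kcal/mol to -0.6 kcal/mol and so moves by 0.5 kcal/mol.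

Taking the counted pairs of the class together, 208 pairs of 166 reactions, a barrier's move has a median size of 1.3 kcal/mol, a gap's move one of 0.2 kcal/mol, and eight of ten gaps move by no more than 0.4 kcal/mol; the order that is called in electronic energy, in 96 pairs, stands in the zero-point-corrected energy in 91, is turned round in none and is too close to call in 5; this pair is among those counted.

Where a further pair of the class comes in, the estimate of the gap in the zero-point-corrected energy is the gap in electronic energy, to within 0.4 kcal/mol in eight cases of ten; against a gap's 0.2 kcal/mol, a barrier's own median move is 1.3 kcal/mol: twice as much or more; these numbers leave aside how near the harmonic treatment comes to the truth.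

With 0.5 kcal/mol, the move of this pair's gap lies beyond the allowance of 0.4 kcal/mol; the cyclobutyl member has the lower barrier in electronic energy; in the zero-point-corrected energy the two are too close to call.

How often such an estimate holds was counted on some computed cases of the class; for further cases it may hold less often.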